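I start with what is drawn. The first molecule is `N#Cc1ccc([N:2]=[N+:7]=[N-:3])cc1`. It is an aryl azide. The azide chain runs N2, N7, N3. N2 carries the benzene ring, and that ring has a cyano group para to N2. N7 stands in the middle of the chain and bears a formal plus charge in the drawing. N3 is the terminal nitrogen, with a formal minus charge and no substituent. The second molecule is `N#CC[CH:1]=[CH2:4]`. C1 and C4 are the two alkene carbons. C1 carries a cyanomethyl group and one hydrogen. Its cyano group stands one methylene away from C1, so it is not attached to the double bond. C4 is a bare methylene end.

Now the fork. The azide offers two ends, N2 and N3. The alkene offers two ends, C1 and C4. Two pairings exist, and I write both down. The substituted carbon at terminal nitrogen path is `N#Cc1ccc([N:2]=[N+:7]=[N-:3])cc1.N#CC[CH:1]=[CH2:4]>>N#CC[C@H:1]1[N:3]=[N:7][N:2](c2ccc(C#N)cc2)[CH2:4]1`. There N2-C4 forms and N3-C1 forms. The substituted carbon at substituted nitrogen path is `N#Cc1ccc([N:2]=[N+:7]=[N-:3])cc1.N#CC[CH:1]=[CH2:4]>>N#CC[C@@H:1]1[N:2](c2ccc(C#N)cc2)[N:7]=[N:3][CH2:4]1`. There N2-C1 forms and N3-C4 forms. Two bonds form on each path. Each product holds a ring of five atoms: N2, N7, N3, C1 and C4. C4-C1 drops to a single bond on each path. N2-N7 drops to a single bond as well.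

What would one expect from the structures alone? The forecaster reasoned that the para cyano group would pull down the azide's unoccupied orbital. It reasoned that the cyanomethyl group would leave the alkene close to a simple terminal alkene. The forecaster expected that the alkene's occupied orbital and the azide's unoccupied orbital would carry the main interaction. That interaction should pair the large coefficient on C4 with the large coefficient on N3. The forecaster expected that the substituted carbon at substituted nitrogen path would have the lower barrier.

Here the level is ωB97M-V/def2-TZVP//B3LYP-D3(BJ)/def2-SVP in the gas phase, energies are told in electronic energy and a barrier is measured from the separated molecules, save where something else is named. Turning to the two barriers, the blind forecast that the substituted carbon at substituted nitrogen path would have the lower barrier does not hold: the barrier in electronic energy above the separated molecules at ωB97M-V/def2-TZVP//B3LYP-D3(BJ)/def2-SVP in the gas phase on the substituted carbon at substituted nitrogen path, 18.4 kcal/mol, and that on the substituted carbon at terminal nitrogen path, 18.0 kcal/mol, are about the same.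

I commit to that and ask for the gap. The barrier in electronic energy above the separated molecules at ωB97M-V/def2-TZVP//B3LYP-D3(BJ)/def2-SVP in the gas phase of the substituted carbon at terminal nitrogen path and that of the substituted carbon at substituted nitrogen path lie 0.4 kcal/mol apart, which counts as about the same. Can I name one path from this? The substituted carbon at terminal nitrogen path and the substituted carbon at substituted nitrogen path lie too close to name a winner.

I move on to the saddle points. At each one the reacting atoms form a ring of five atoms. I fix one definition here: by bond order is meant the Wiberg bond order in the IAO basis, by charge the IAO charge, at B3LYP-D3(BJ)/def2-SVP. Where does each saddle point sit on its path? The transition state is early in both paths.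

Next come the lengths of the forming bonds. In the optimised structure, N2-C4 at the transition state of the substituted carbon at terminal nitrogen path, 2.13 Å, and N3-C1, 2.13 Å, are about the same. I swap the pairing and look again. N3-C4 at the transition state of the substituted carbon at substituted nitrogen path, 2.06 Å, is shorter than N2-C1, 2.18 Å.

Now the charges, atom by atom. I begin with N3, which ends up bonded to C1 on one path and to C4 on the other. The charge on N3 at the transition state of the substituted carbon at terminal nitrogen path, -0.15 e, is more negative than that at the transition state of the substituted carbon at substituted nitrogen path, -0.12 e. N2 comes next. The computed values are -0.17 e on N2 at the transition state of the substituted carbon at terminal nitrogen path and -0.19 e on N2 at the transition state of the substituted carbon at substituted nitrogen path. The alkene carbons carry charge as well. One saddle point has -0.24 e on C4 at the transition state of the substituted carbon at terminal nitrogen path and -0.13 e on C1. The other has -0.09 e on C1 at the transition state of the substituted carbon at substituted nitrogen path and -0.28 e on C4.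

That leaves the products. The reaction energy in electronic energy between the separate, relaxed molecules of the two sides at ωB97M-V/def2-TZVP//B3LYP-D3(BJ)/def2-SVP in the gas phase on the substituted carbon at substituted nitrogen path, -30.8 kcal/mol, and that on the substituted carbon at terminal nitrogen path, -31.7 kcal/mol, are about the same.

One check remains: the barriers from the calculation that gave the geometries. The barrier in electronic energy above the separated molecules at B3LYP-D3(BJ)/def2-SVP in the gas phase on the substituted carbon at substituted nitrogen path, 12.0 kcal/mol, and that on the substituted carbon at terminal nitrogen path, 11.9 kcal/mol, are about the same.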